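`O=c1o[cH:4][cH:9][cH:6][cH:8]1.CN(C)C(=O)[C:5](C)=[CH2:2]`

On the pyrone ring, C4 carries the ring oxygen and C8 stands next to the ring carbonyl. On the alkene, C5 carries a methyl group and the dimethylamide group, while C2 is a methylene end bearing no substituent. The reaction as drawn is `O=c1o[cH:4][cH:9][cH:6][cH:8]1.CN(C)C(=O)[C:5](C)=[CH2:2]>>CN(C)C(=O)[C@:5]1(C)[C@H:4]2OC(=O)[C@H:8]([CH:6]=[CH:9]2)[CH2:2]1`. As drawn, from left to right, this step is a Diels-Alder reaction of a 2-pyrone with an alkene. Two bonds form, C8-C2 and C4-C5. C2-C5, C4-C9 and C6-C8 drop to single bonds, and C6-C9 rises to a double bond. In the drawn product, C4 and C8 stay linked through the ring oxygen and the ring carbonyl carbon.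

From the structures, both new bonds would be expected to close in a single concerted event, so the path should run in one stage. The two ends of the alkene were expected to differ strongly. The forecaster reasoned that C2 would be exposed and would carry positive character from the conjugated amide carbonyl. The forecaster reasoned that C5 would be hindered and less electrophilic. C8 should pair naturally with the methylene end, so C8-C2 should form well ahead of C4-C5. The forecaster argued that the pyrone would have to give up much of its ring delocalization, and that the amide nitrogen would blunt the activating effect of the carbonyl. The forecaster concluded that these costs would set the height of the barrier. The transition state should be central, roughly midway along the path.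

What follows is electronic energy at B3LYP-D3(BJ)/def2-SVP in the gas phase wherever nothing else is named, with each barrier counted from the complex of the two partners. The bond orders are of Wiberg's kind, in the IAO basis. For the pairs C8 with C2 and C4 with C5, 24% into the stretch of the path in which the bonds change, the electronic energy at B3LYP-D3(BJ)/def2-SVP in the gas phase stands at 21.1 kcal/mol above the complex of the two partners; C8-C2 is 2.46 Å long (bond order 0.14), C4-C5 is 2.46 Å long (0.12).

Where does the transition state lie? The transition state comes at 49% of the stretch of the path in which the bonds change. The blind forecast that the transition state would be central does not hold: judged by how far the bond changes have come, the transition state is early.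

How high is the saddle point? The calculation gives a barrier in electronic energy above the complex of the two partners at ωB97M-V/def2-TZVP//B3LYP-D3(BJ)/def2-SVP in the gas phase that comes to 29.0 kcal/mol. The path itself has a barrier in electronic energy above the complex of the two partners at B3LYP-D3(BJ)/def2-SVP in the gas phase that comes to 27.0 kcal/mol. The blind forecast of 23.0 kcal/mol for the barrier in electronic energy above the complex of the two partners at B3LYP-D3(BJ)/def2-SVP in the gas phase was 4.0 kcal/mol too low.

Do C8-C2 and C4-C5 change together or one after the other? The blind forecast that C8-C2 would change before C4-C5 along the path does not hold: along the path C8-C2 and C4-C5 change together. C8-C2 is half changed at 55% of the stretch of the path in which the bonds change, and C4-C5 is half changed at 56% of that stretch. As for the shape of the path, the blind forecast that the path would run in one stage holds: the path runs in one stage.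

Then, for C8-C2 and C4-C5, 99% into the stretch of the path in which the bonds change, the electronic energy at B3LYP-D3(BJ)/def2-SVP in the gas phase stands at 5.1 kcal/mol below the complex of the two partners; C8-C2 is 1.70 Å long (bond order 0.90), C4-C5 is 1.68 Å long (0.89). At 99% of that stretch the path is not yet at its end: the energy there lies 9.4 kcal/mol above the minimum at the product end of the path. The calculation puts in a reaction energy in electronic energy between the minima at the two ends of the path at B3LYP-D3(BJ)/def2-SVP in the gas phase that comes to -14.5 kcal/mol. B3LYP-D3(BJ)/def2-SVP puts this step's reaction energy too high: on the same geometries ωB97M-V/def2-TZVP gives -22.0 kcal/mol.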